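In the diene `COC(=O)[C:4]1=[CH:6][CH:8]=[CH:3]C1` the methoxycarbonyl group stands on C4, and C4 is a terminus of the diene: C4 is double-bonded to C6, C6 is joined to C8, and C8 is double-bonded to C3. An unlabelled ring methylene carbon links C3 back to C4, which closes a five-membered ring. The partner is the aldehyde `CC(=O)OC[CH:7]=[O:2]`, whose carbonyl carbon C7 bears one hydrogen and the acetoxymethyl group, and whose carbonyl oxygen is O2. The varied group thus stands directly on one reacting atom, the acetoxymethyl group stands directly on another, and C3 bears a hydrogen and no substituent.

The whole change is drawn as `COC(=O)[C:4]1=[CH:6][CH:8]=[CH:3]C1.CC(=O)OC[CH:7]=[O:2]>>COC(=O)[C@@:4]12C[C@@H:3]([CH:8]=[CH:6]1)[C@@H:7](COC(C)=O)[O:2]2`. Two bonds form: C3-C7 between the unsubstituted terminus and the carbonyl carbon, and C4-O2 between the substituted terminus and the carbonyl oxygen. C7-O2 drops to a single bond. C3-C8 drops to a single bond, C6-C4 does likewise, and C8-C6 rises to a double bond. At the transition state the reacting atoms C3, C8, C6, C4, O2 and C7 form a ring of six atoms. In the product `COC(=O)[C@:4]12[CH:6]=[CH:8][C@H:3](C1)[C@@H:7](COC(C)=O)[O:2]2` the old ring methylene bridges C3 and C4, and the varied group stays on C4, which is now bonded to O2.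

The group on C4 is the one thing that changes from member to member. The diene is `C[C:4]1=[CH:6][CH:8]=[CH:3]C1` in the methyl member, `CO[C:4]1=[CH:6][CH:8]=[CH:3]C1` in the methoxy member, `CC[C:4]1=[CH:6][CH:8]=[CH:3]C1` in the ethyl member and `Cl[C:4]1=[CH:6][CH:8]=[CH:3]C1` in the chloro member. Sorted by the atom that joins the group to C4, the members fall into three sets: methoxycarbonyl, methyl and ethyl attach through carbon, methoxy attaches through oxygen, and chloro is a chlorine atom on C4 itself. Within the carbon set, the attached carbon of the methoxycarbonyl group is a carbonyl carbon, while methyl and ethyl attach through a saturated carbon. In every member the same six atoms form the ring, the varied group stays outside that ring, and C4 is the atom that takes up O2.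

From these structures one would expect the group on C4 to matter through the electron density it gives to the diene or takes from it. The forecaster pictured the diene as the electron-rich partner and the aldehyde as the electron-poor one. The forecaster reasoned that a group pushing density into the diene should bring the barrier down and that a group pulling density out should push it up. The forecaster reasoned that a substituent on C4 would direct the largest orbital coefficient to C3 and that a donor on C4 would be well placed to help. The forecaster judged the methoxy group the strongest donor here and expected the lowest barrier for it. Methyl and ethyl would be mild donors close to each other, with ethyl a little above methyl. Chlorine was expected to withdraw inductively and to offer only weak lone-pair donation, which should leave that diene somewhat less reactive than the alkyl cases. The forecaster reasoned that the methoxycarbonyl group would drain electron density from the diene by conjugation and expected the highest barrier there.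

The setting, unless another is named: electronic energy, ωB97M-V/def2-TZVP//B3LYP-D3(BJ)/def2-SVP, the gas phase, with a barrier measured from the separated molecules.

The blind forecast that the barriers would rise in the order the methoxy member, the methyl member, the ethyl member, the chloro member and the methoxycarbonyl member holds as far as the calculation tells them apart: in rising order of the barrier in electronic energy above the separated molecules at ωB97M-V/def2-TZVP//B3LYP-D3(BJ)/def2-SVP in the gas phase: the methoxy member, 11.1 kcal/mol; the ethyl member, 14.8 kcal/mol, and the methyl member, 14.9 kcal/mol, about the same; the chloro member, 17.3 kcal/mol; the methoxycarbonyl member, 20.5 kcal/mol. Across the five members the calculation finds a range of 9.4 kcal/mol between the lowest and the highest value of the barrier in electronic energy above the separated molecules at ωB97M-V/def2-TZVP//B3LYP-D3(BJ)/def2-SVP in the gas phase in the series.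

The next quantity belongs to the complete reaction, from the separate reactants to the product. With the methoxycarbonyl group on C4 the calculation arrives at a reaction energy for the methoxycarbonyl member of -9.2 kcal/mol in electronic energy between the separate, relaxed molecules of the two sides at ωB97M-V/def2-TZVP//B3LYP-D3(BJ)/def2-SVP in the gas phase. The methyl group on C4 gives a reaction energy for the methyl member of -16.3 kcal/mol in electronic energy between the separate, relaxed molecules of the two sides at ωB97M-V/def2-TZVP//B3LYP-D3(BJ)/def2-SVP in the gas phase. Ethyl in its place gives a reaction energy for the ethyl member of -16.3 kcal/mol in electronic energy between the separate, relaxed molecules of the two sides at ωB97M-V/def2-TZVP//B3LYP-D3(BJ)/def2-SVP in the gas phase. The oxygen-bound methoxy group comes to a reaction energy for the methoxy member of -15.7 kcal/mol in electronic energy between the separate, relaxed molecules of the two sides at ωB97M-V/def2-TZVP//B3LYP-D3(BJ)/def2-SVP in the gas phase. Chlorine on C4 brings a reaction energy for the chloro member of -15.2 kcal/mol in electronic energy between the separate, relaxed molecules of the two sides at ωB97M-V/def2-TZVP//B3LYP-D3(BJ)/def2-SVP in the gas phase.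

Does the reaction energy go along with the barrier here?

Among the five members, in every pair that differs in both, the lower barrier in electronic energy above the separated molecules at ωB97M-V/def2-TZVP//B3LYP-D3(BJ)/def2-SVP in the gas phase goes with the lower reaction energy between the separate, relaxed molecules of the two sides; in three further pairs the barrier differs though the reaction energy does not.

Geometry at the transition state comes next. The optimised structures have a C3-C7 distance of 1.92 Å at the transition state of the methoxycarbonyl member, a C3-C7 distance of 1.95 Å at the transition state of the methyl member and a C3-C7 distance of 1.93 Å at the transition state of the methoxy member. The other two members have a C3-C7 distance of 1.96 Å at the transition state of the ethyl member and a C3-C7 distance of 1.94 Å at the transition state of the chloro member.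

The bond orders are of Wiberg's kind, in the IAO basis, at B3LYP-D3(BJ)/def2-SVP. Bond order then tells how far each new bond has come at the transition state. C3-C7 stands at 54% of its change in bond order at the transition state of the methyl member; C3-C7 stands at 54% of its change in bond order at the transition state of the ethyl member; C3-C7 stands at 55% of its change in bond order at the transition state of the methoxy member. In the remaining pair, C3-C7 stands at 57% of its change in bond order at the transition state of the methoxycarbonyl member, and C3-C7 stands at 55% of its change in bond order at the transition state of the chloro member. The other bond that forms is C4-O2. In rising order of the share of its change in bond order that C4-O2 has made at the transition state: the methoxy member, 24%; the chloro member, 31%, and the ethyl member, 32%, and the methyl member, 33%, and the methoxycarbonyl member, 34%, about the same.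

Two members illustrate what a single transition state holds. At the transition state of the methoxy member, C3-C7 is further along than C4-O2, and the transition state of the methoxy member is early. On average the two forming bonds stand at 40% of their change in bond order at the transition state of the methoxy member. At the transition state of the methoxycarbonyl member, C3-C7 is further along than C4-O2, and the transition state of the methoxycarbonyl member is central. On average the two forming bonds stand at 46% of their change in bond order at the transition state of the methoxycarbonyl member.

How evenly do the two new bonds change? In rising order of the synchronicity at the transition state: the methoxy member, 0.60; the chloro member, 0.72, and the ethyl member, 0.75, and the methoxycarbonyl member, 0.75, and the methyl member, 0.75, about the same.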